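I begin with the ring of atoms in which the bonds change, and I read it off the reaction as drawn: `C[C:4](=[CH2:9])[C:1](F)=[CH2:8].CCC/[CH:2]=[N:6]/C>>CCC[C@H:2]1[CH2:8][C:1](F)=[C:4](C)[CH2:9][N:6]1C`. At the saddle point the reacting atoms form a ring of six: C8, C1, C4, C9, N6 and C2. The step drawn here, read from left to right, is a hetero-Diels-Alder reaction of a diene with a heterodienophile. The two methylene ends of the diene are C8 and C9. C1 carries the fluorine. C4 carries the methyl group. On the heterodienophile, C2 carries the propyl chain and N6 carries a methyl group.

Now the bonds. Two bonds form: C8-C2 and C9-N6. C2-N6 drops to a single bond. C8-C1 drops to a single bond. C4-C9 drops to a single bond. C1-C4 rises to a double bond. The product is a six-membered ring. The transition state is exo, with propyl as the reference group.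

The calculation located the saddle point and the minima on both sides at B3LYP-D3(BJ)/def2-SVP, in gas phase. Every other level is a single point on those geometries. How high is the barrier at the geometry's own level? What is the energy of the whole step? And how far does each other level stand from that barrier?

Unless something else is named, an energy here is an electronic energy at B3LYP-D3(BJ)/def2-SVP in the gas phase and a barrier is counted from the separated molecules. The step faces a barrier of 18.7 kcal/mol at B3LYP-D3(BJ)/def2-SVP in the gas phase, in electronic energy, above the separated molecules. Its balance is a -33.7 kcal/mol reaction energy at B3LYP-D3(BJ)/def2-SVP in the gas phase, in electronic energy, between the separate, relaxed molecules of the two sides.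

I stay with one basis set for the next two levels. The first of them brings a barrier of 28.2 kcal/mol at B3LYP/def2-SVP//B3LYP-D3(BJ)/def2-SVP in the gas phase, in electronic energy, above the separated molecules. For the whole step I get a -24.0 kcal/mol reaction energy at B3LYP/def2-SVP//B3LYP-D3(BJ)/def2-SVP in the gas phase, in electronic energy, between the separate, relaxed molecules of the two sides. Set against B3LYP-D3(BJ)/def2-SVP, B3LYP/def2-SVP//B3LYP-D3(BJ)/def2-SVP raises the barrier, counted from the separated molecules, by 9.5 kcal/mol; both barriers are in electronic energy in the gas phase.

The second brings a barrier of 16.7 kcal/mol at PBE0-D3(BJ)/def2-SVP//B3LYP-D3(BJ)/def2-SVP in the gas phase, in electronic energy, above the separated molecules. The whole step comes to a -43.4 kcal/mol reaction energy at PBE0-D3(BJ)/def2-SVP//B3LYP-D3(BJ)/def2-SVP in the gas phase, in electronic energy, between the separate, relaxed molecules of the two sides. Set against B3LYP-D3(BJ)/def2-SVP, PBE0-D3(BJ)/def2-SVP//B3LYP-D3(BJ)/def2-SVP lowers the barrier, counted from the separated molecules, by 2.0 kcal/mol; both barriers are in electronic energy in the gas phase.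

Next I turn to another basis set, keeping the name of the geometry's own method. The calculation reaches a barrier of 22.5 kcal/mol at B3LYP-D3(BJ)/def2-TZVP//B3LYP-D3(BJ)/def2-SVP in the gas phase, in electronic energy, above the separated molecules. The step as a whole has a -25.6 kcal/mol reaction energy at B3LYP-D3(BJ)/def2-TZVP//B3LYP-D3(BJ)/def2-SVP in the gas phase, in electronic energy, between the separate, relaxed molecules of the two sides. Set against B3LYP-D3(BJ)/def2-SVP, B3LYP-D3(BJ)/def2-TZVP//B3LYP-D3(BJ)/def2-SVP raises the barrier, counted from the separated molecules, by 3.8 kcal/mol; both barriers are in electronic energy in the gas phase.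

Two levels remain, each with its own method and basis set. I take M06-2X/6-31G(d) now. It yields a barrier of 20.7 kcal/mol at M06-2X/6-31G(d)//B3LYP-D3(BJ)/def2-SVP in the gas phase, in electronic energy, above the separated molecules. Beside that stands a -38.4 kcal/mol reaction energy at M06-2X/6-31G(d)//B3LYP-D3(BJ)/def2-SVP in the gas phase, in electronic energy, between the separate, relaxed molecules of the two sides. Set against B3LYP-D3(BJ)/def2-SVP, M06-2X/6-31G(d)//B3LYP-D3(BJ)/def2-SVP raises the barrier, counted from the separated molecules, by 2.0 kcal/mol; both barriers are in electronic energy in the gas phase.

I close with ωB97X-D/def2-TZVP. It yields a barrier of 25.0 kcal/mol at ωB97X-D/def2-TZVP//B3LYP-D3(BJ)/def2-SVP in the gas phase, in electronic energy, above the separated molecules. Beside that stands a -33.9 kcal/mol reaction energy at ωB97X-D/def2-TZVP//B3LYP-D3(BJ)/def2-SVP in the gas phase, in electronic energy, between the separate, relaxed molecules of the two sides. Set against B3LYP-D3(BJ)/def2-SVP, ωB97X-D/def2-TZVP//B3LYP-D3(BJ)/def2-SVP raises the barrier, counted from the separated molecules, by 6.3 kcal/mol; both barriers are in electronic energy in the gas phase.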